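Look at the step as drawn: `Cc1c(=O)[nH]c(=O)n([C@H]2C[C@H](O)[C@H](O2)[C:7]#[CH:4])c1.[N:8](Cc1ccc(F)cc1)=[N+:6]=[N-:3]>>c1(=O)[nH]c(n([C@@H]2O[C@@H]([C@H](C2)O)[c:7]2[cH:4][n:8]([n:6][n:3]2)Cc2ccc(F)cc2)cc1C)=O`. Which bonds have to be made? Two of them, C4-N8 and C7-N3, and you find both new in the product. Which bonds have to break? Read the structures and you see that no atom loses a partner: C4 and C7 stay joined, and the three nitrogens stay in one chain. The two new bonds therefore close a five-membered ring. As drawn, the step is a cycloaddition of an azide to a terminal alkyne that gives the 1,4-triazole.

Now ask what sits on the reacting atoms. C4 carries only its hydrogen. C7 carries a carbon of the sugar ring, and that carbon is also bonded to the ring oxygen. N8 carries the methylene group of the fluorobenzyl unit, and N3, at the other terminus of the azide, carries no further group. So the bare alkyne carbon pairs with the substituted nitrogen, and the substituted alkyne carbon pairs with the bare nitrogen. That leaves you three questions. Does one new bond differ from the other at the saddle point? Which partner gives up electrons? What is the barrier? OrbMol v2 (a neural network potential) yielded both geometries and energies. The potential aims to copy ωB97M-V with def2-TZVPD. A small network taught on like steps at the potential's target DFT level corrected geometries and energies alike.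

Take the geometry. How long are the two new bonds at the transition state? C4-N8 at the saddle point, 2.14 Å, and C7-N3, 2.14 Å, are about the same. For comparison, those two bonds show a C4-N8 length of 1.35 Å in the path's last minimum and C7-N3 measuring 1.36 Å at the path's product end.

Lengths are one measure, and here is a second one: GFN2-xTB supplied the Wiberg bond orders and the charges. The two new bonds show a bond order of 0.24 for C4-N8 in the transition state and a bond order of 0.26 for C7-N3. What about the bonds between the reacting atoms inside each partner? In the substrate, C4-C7 is a triple bond, and in the azide, N8-N6 and N6-N3 are the two links of the chain. The alkyne link shows a bond order of 2.59 for C4-C7. The azide chain has a bond order of 1.50 for N8-N6 and a bond order of 2.03 for N6-N3.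

Which way does charge go between the partners? The substrate has given up electron density at the saddle point, and the fluorobenzyl azide has taken up electron density at the transition state.

Now you can ask about energy, and you need one convention for it: barriers are counted from the complex of both partners, as gas-phase electronic energy. So how high is the climb? The calculation gives an activation barrier of 26.3 kcal/mol. And where does the step finish? For the whole step you have a reaction energy of -70.5 kcal/mol between the path's two minima. A single conformer and arrangement of the partners was followed, and a lower one may exist.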